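Exam question: describe the transition state and the energy profile of the step `C1CC(/[CH:3]=[CH:2]/[CH2:8][SiH3:4])C1>>C1CC([C@@H:3]([SiH3:4])[CH:2]=[CH2:8])C1`.

At the saddle point, how far has Si4 come on its way from C8 to C3?

As drawn, from left to right, this step is a 1,3-silyl shift of an allylsilane.

Start with the drawing. The molecule holds a four-membered carbon ring. That ring stands on C3, and Si4 bears three hydrogens. As drawn, Si4-C8 breaks and Si4-C3 forms. In the carbon chain, C8-C2 rises to a double bond and C2-C3 drops to a single bond. In the product, C3 carries the ring, one hydrogen, the silicon and the new vinyl group, and the drawing marks it as a stereocentre.

Does Si4 stand nearer to one carbon at the saddle point? The two ends of the path give the scale: Si4-C8 measuring 1.90 Å at the reactant end of the path and Si4-C3 measuring 1.91 Å at the product end of the path. The optimised saddle point has 2.32 Å for Si4-C3 and 2.33 Å for Si4-C8 at the transition state.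

Do the two bonds also match in electronic terms? The bond orders are of Wiberg's kind, in the IAO basis and the charges are IAO charges, at B3LYP-D3(BJ)/def2-SVP. The saddle point shows a bond order of 0.26 for Si4-C3 at the transition state and a bond order of 0.26 for Si4-C8. Measured along each bond's own change, Si4-C3 has covered 27% of the way to its product bond order, and Si4-C8 has covered 74% of the way to its product bond order. Si4-C8 is further along than Si4-C3 at the transition state. On average the two forming and breaking bonds stand at 50% of their change in bond order at the transition state, and this is a central transition state. The calculation assigns this structure a synchronicity of 0.54 at the transition state.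

Does any intermediate interrupt the migration? The path runs in one stage.

Which way does charge move as silicon travels between the two carbons? The charges at the migrating atom are 0.63 e on Si4 at the reactant end of the path and 0.74 e on Si4 at the transition state. The carbon that silicon leaves carries -0.51 e on C8 at the reactant end of the path and -0.45 e on C8 at the transition state. The carbon that receives it carries -0.15 e on C3 at the reactant end of the path and -0.27 e on C3 at the transition state.

How high is the climb, and where does the step end? What follows is electronic energy with zero-point energy at ωB97M-V/def2-TZVP on geometries from B3LYP-D3(BJ)/def2-SVP in the gas phase, with each barrier counted from the reactant at its lowest located minimum, wherever nothing else is named. The climb comes out as a barrier of 47.6 kcal/mol above the reactant at its lowest located minimum, in electronic energy with zero-point energy at ωB97M-V/def2-TZVP//B3LYP-D3(BJ)/def2-SVP in the gas phase. The profile closes with a 2.5 kcal/mol reaction energy between the reactant and the product, each at its lowest located minimum, in electronic energy with zero-point energy at ωB97M-V/def2-TZVP//B3LYP-D3(BJ)/def2-SVP in the gas phase.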